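Bonds to track in `COC[C:3](c1ccoc1)=[O+:7][BH3-:1]>>COC[C@H:3](c1ccoc1)[O:7][BH2:1]`: H1-C3 has to be made and B1-H1 has to be broken. The step drawn here, read from left to right, is a hydride shift from boron to carbon in the Lewis adduct of a borane and a carbonyl compound. The reactant, `[BH3-:1][O+:7]=[C:3](COC)c1ccoc1`, is one neutral molecule with two formal charges in it: plus on O7, minus on B1. B1 carries three hydrogens, H1 among them, and its fourth bond goes to O7. O7 is doubly bonded to C3, and this is the carbonyl group of the adduct. C3 has two further substituents. One is a methoxymethyl group, joined through its methylene carbon, with an ether oxygen and then a methyl group beyond it. The other is a furan ring, a five-membered ring of four carbons and one oxygen, attached through a ring carbon that is not next to the ring oxygen. The bonds of that ring and of the methoxymethyl group stand outside the change as drawn. The reacting atoms are B1, H1, C3 and O7. H1 passes from B1 to C3, and C3-O7 drops to a single bond. O7 is attached to B1 in both structures. The product, `[BH2:1][O:7][C@H:3](COC)c1ccoc1`, carries no formal charges. New in it is the H1-C3 bond: C3 now bears the former H1, O7, the methylene carbon and the furan ring carbon, four different substituents, and it is drawn as a stereocentre of one definite configuration. B1 now bears two hydrogens and O7. Barriers from the reactant at its lowest located minimum, in electronic energy, in the gas phase, on geometries optimised at B3LYP-D3(BJ)/def2-SVP. At B3LYP-D3(BJ)/def2-SVP this step's barrier is 17.4 kcal/mol, at ωB97M-V/def2-TZVP 15.2 kcal/mol: a move by -2.2 kcal/mol. That move has a median of -1.8 kcal/mol in its class (120 steps computed alike) and runs from -2.6 kcal/mol to -0.8 kcal/mol in eight of ten: this step lies inside that span. Add the class's median to a barrier at B3LYP-D3(BJ)/def2-SVP: in eight of ten or more of these steps the sum lay within 1.0 kcal/mol of the barrier at ωB97M-V/def2-TZVP; on a next step of the class allow for as much. On this step itself 17.4 kcal/mol with the median added gives 15.6 kcal/mol, 0.4 kcal/mol from the 15.2 kcal/mol at ωB97M-V/def2-TZVP: within that allowance; with nothing added the two barriers lie 2.2 kcal/mol apart; this step is itself among the 120 steps counted.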